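What could the forecaster see, and what could it not? It saw the structures and the list of bonds that change; it saw no energy, no length and no bond order. The step drawn is `CC(C)O/[CH:9]=[CH:4]/[CH2:3][S:7][C:8]#[N:1]>>CC(C)O[C@H:9]([CH:4]=[CH2:3])[N:1]=[C:8]=[S:7]`. The step drawn here, read from left to right, is a [3,3]-sigmatropic rearrangement of an allylic cyanate or thiocyanate to an isocyanate or isothiocyanate.

What does the drawing settle by itself? S7 is bonded to the methylene carbon C3 and to C8, and C8 carries N1 in the cyano group. Along the chain, C3 is joined to C4, C4 is joined to C9 by the double bond, and C9 bears the isopropoxy group. N1-C9 forms and S7-C3 breaks. Between them C3-C4 rises to a double bond, C4-C9 drops to a single bond, N1-C8 drops from a triple to a double bond, and C8-S7 gains double-bond character. The drawing leaves open how high the climb is, how long the two bonds are at the transition state, and where on the path that transition state lies.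

The forecaster reasoned that the isopropoxy group would stabilise positive character at C9 as S7-C3 loosened. It pictured the two fragments as a cation paired with an anion. It reasoned that this polarisation would lower the barrier. The forecaster inferred that S7-C3 would be stretched at the transition state and that N1-C9 would still be long. The forecaster concluded that cleavage would run ahead of formation. The product was expected to lie lower in energy. With that set against the uneven geometry, the transition state should be central.

What can be put to the test? First, the convention: here the level is PBE0-D3(BJ)/def2-SVP//B3LYP-D3(BJ)/def2-SVP in the gas phase, energies are told in electronic energy and a barrier is measured from the minimum at the reactant end of the path, save where something else is named. Does the product lie beneath the reactant at all? The balance of the whole step is a -6.2 kcal/mol reaction energy in electronic energy between the minima at the two ends of the path at PBE0-D3(BJ)/def2-SVP//B3LYP-D3(BJ)/def2-SVP in the gas phase. And the climb between those ends? The calculation gives a 14.1 kcal/mol barrier in electronic energy above the minimum at the reactant end of the path at PBE0-D3(BJ)/def2-SVP//B3LYP-D3(BJ)/def2-SVP in the gas phase. The blind forecast of 20.0 kcal/mol for the barrier in electronic energy above the minimum at the reactant end of the path at PBE0-D3(BJ)/def2-SVP//B3LYP-D3(BJ)/def2-SVP in the gas phase turned out 5.9 kcal/mol too high.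

Now the geometry, bond by bond. How long is the forming bond at the saddle point? The optimised structure has N1-C9 at 2.19 Å at the transition state, with N1-C9 at 1.46 Å at the product end of the path still to come. The blind forecast of 2.20 Å for N1-C9 at the transition state turned out 0.01 Å too long, which counts as a hit.

And the bond that goes? The computed path starts it from S7-C3 at 1.91 Å at the reactant end of the path and carries it to S7-C3 at 2.90 Å at the transition state. The forecast of 2.50 Å for S7-C3 turned out 0.40 Å too short.

What has to be known next is how much bond remains at those distances. By bond order is meant the Wiberg bond order in the IAO basis, by charge the IAO charge, at B3LYP-D3(BJ)/def2-SVP. The saddle point carries a bond order of 0.26 for N1-C9 at the transition state and a bond order of 0.17 for S7-C3. Do the bonds between them take part as well? The cyano carbon C8 holds a bond order of 2.38 for N1-C8 and a bond order of 1.54 for C8-S7. The carbon chain holds a bond order of 1.70 for C3-C4 and a bond order of 1.24 for C4-C9.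

What happens to the charges at the two ends of the thiocyanate unit? The path leads from S7 with a charge of 0.19 e at the reactant end of the path to S7 with a charge of -0.10 e at the transition state. The same path takes N1 with a charge of -0.26 e at the reactant end of the path to N1 with a charge of -0.39 e at the transition state.

How far has each bond travelled? N1-C9 stands at 27% of its change in bond order, and S7-C3 stands at 81% of its change in bond order. The two forming and breaking bonds have made 54% of their change in bond order on average. Beside that figure stands a synchronicity of 0.50 at the transition state. Is there any pause along the way? The path runs in one stage. Last comes the position of the saddle point: the blind forecast that the transition state would be central holds: this is a central transition state. With the geometries unchanged, a better level, ωB97M-V/def2-TZVP, gives this step a reaction energy of -0.3 kcal/mol.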